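`COC(=O)C[CH2:1][S:8][S@:4](C(C)(C)C)=[O:6]`

Study notes, thiosulfinate step. C1 carries H1 and S8, and its other neighbour is a carbon that leads on to the methyl ester group. S8 is joined to S4, and S4 bears O6 and a tert-butyl group. The step as drawn is `COC(=O)C[CH2:1][S:8][S@:4](C(C)(C)C)=[O:6]>>COC(=O)C[CH:1]=[S:8].CC(C)(C)[S:4][OH:6]`. Reading off the two sides: H1-O6 forms, H1-C1 breaks and S8-S4 breaks. C1-S8 rises to a double bond and S4-O6 drops to a single bond. At the transition state H1, C1, S8, S4 and O6 make up a ring of five atoms.

The step drawn here, read from left to right, is a syn elimination of a thiosulfinate over five centres, giving a thiocarbonyl compound and a sulfenic acid.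

What should this cost? The forecaster reasoned that the S8-S4 bond would be weak and long. It reasoned that S4 would be electron poor and, mistakenly, that S4 would readily accept the electron pair from H1-C1, which in fact becomes the C1-S8 pi bond while S4 takes the pair from S8-S4. It judged that O6 should be a good internal base for moving H1. The ester group should acidify H1 mildly, and the tert-butyl group should have little effect. The forecaster concluded that these features should ease the climb. On the energy of the whole step, the forecaster reasoned that the weak carbon-sulfur pi bond would compensate poorly for the lost H1-C1 bond. It expected the thiocarbonyl product to be high in energy, and it judged the step endothermic.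

Here the level is ωB97M-V/def2-TZVP//B3LYP-D3(BJ)/def2-SVP in the gas phase, energies are told in electronic energy and a barrier is measured from the reactant at its lowest located minimum, save where something else is named.

The saddle point sits at a 27.6 kcal/mol barrier at ωB97M-V/def2-TZVP//B3LYP-D3(BJ)/def2-SVP in the gas phase, in electronic energy, above the reactant at its lowest located minimum. The blind forecast of 28.0 kcal/mol for the barrier in electronic energy above the reactant at its lowest located minimum at ωB97M-V/def2-TZVP//B3LYP-D3(BJ)/def2-SVP in the gas phase turned out 0.4 kcal/mol too high, which counts as a hit.

Now the same saddle point in other kinds of energy. Next comes a 24.0 kcal/mol barrier at ωB97M-V/def2-TZVP//B3LYP-D3(BJ)/def2-SVP in the gas phase, in electronic energy with zero-point energy, above the reactant at its lowest located minimum. The thermal step brings a 23.8 kcal/mol barrier at ωB97M-V/def2-TZVP//B3LYP-D3(BJ)/def2-SVP in the gas phase, in enthalpy, above the reactant at its lowest located minimum.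

The quantity that enters the rate of a step is the work needed to bring the reactant to the saddle point at constant temperature and pressure. For this step the calculation has a 23.9 kcal/mol barrier at ωB97M-V/def2-TZVP//B3LYP-D3(BJ)/def2-SVP in the gas phase, in free energy (harmonic, 1 atm), above the reactant at its lowest located minimum. Changing how the low modes are treated gives a 24.1 kcal/mol barrier at ωB97M-V/def2-TZVP//B3LYP-D3(BJ)/def2-SVP in the gas phase, in free energy (low modes after Grimme, 1 atm), above the reactant at its lowest located minimum. Switching the standard state gives a 23.9 kcal/mol barrier at ωB97M-V/def2-TZVP//B3LYP-D3(BJ)/def2-SVP in the gas phase, in free energy (harmonic, 1 M), above the reactant at its lowest located minimum. Its partner with the other low-mode treatment is a 24.1 kcal/mol barrier at ωB97M-V/def2-TZVP//B3LYP-D3(BJ)/def2-SVP in the gas phase, in free energy (low modes after Grimme, 1 M), above the reactant at its lowest located minimum.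

Where does the count start? The path has a starting point of its own, and from there the computed value is a 27.6 kcal/mol barrier at ωB97M-V/def2-TZVP//B3LYP-D3(BJ)/def2-SVP in the gas phase, in electronic energy, above the minimum at the reactant end of the path.

Now where the step leads. The path closes with a reaction energy of 8.7 kcal/mol at B3LYP-D3(BJ)/def2-SVP in the gas phase, in electronic energy, between the minima at the two ends of the path. The step carries a reaction energy of 17.2 kcal/mol at ωB97M-V/def2-TZVP//B3LYP-D3(BJ)/def2-SVP in the gas phase, in electronic energy, between the minima at the two ends of the path. The products show a reaction energy of 22.6 kcal/mol at ωB97M-V/def2-TZVP//B3LYP-D3(BJ)/def2-SVP in the gas phase, in electronic energy, between the separate, relaxed molecules of the two sides. The blind forecast of 12.0 kcal/mol for the reaction energy in electronic energy between the separate, relaxed molecules of the two sides at ωB97M-V/def2-TZVP//B3LYP-D3(BJ)/def2-SVP in the gas phase turned out 10.6 kcal/mol too low.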